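Two groups sit on the benzene ring of the left-hand structure in `c1cc(-c2ncco2)c[c:7]([N+:9]#[C-:2])c1>>c1cc(-c2ncco2)c[c:7]([C:2]#[N:9])c1`, and ring carbon C7 bears one of them. As drawn, from left to right, this step is a rearrangement of an isocyanide to a nitrile.

The molecule on the left is an aromatic isocyanide. Ring carbon C7 carries N9, the atom through which the group is attached to the ring. N9 bears a formal positive charge and the terminal atom C2 a formal negative charge, with a triple bond between the two. The second group is a five-membered oxazole ring, attached through the carbon that lies between its oxygen and its nitrogen. One ring carbon separates C7 from the benzene carbon that bears this oxazole ring, which places the two groups meta to each other.

The molecule on the right is a nitrile and an isomer of the one on the left. Here C7 carries C2, N9 is the terminal atom, and neither atom has a formal charge. The new bond is C7-C2, which joins the ring carbon to the atom that is the negatively charged terminus on the left. The bond that is lost is C7-N9, the link between the ring and the positively charged nitrogen. Both changes are at C7, and the drawing gives the two ends of the step with no path between them.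

Geometries, harmonic frequencies and energies are all computed at B3LYP-D3(BJ)/def2-SVP in the gas phase; throughout this class one molecule becomes another; each reaction energy is the difference between the reactant and the product, each at its lowest located minimum: what the product side has, less what the reactant side has; 298.15 K, every species an ideal gas at 1 atm. For this step the calculation gives a reaction energy of -19.2 kcal/mol in electronic energy and of -18.8 kcal/mol in free energy: its correction is +0.4 kcal/mol. The entropy term alone comes to +0.1 kcal/mol: as many molecules leave as entered, and what changes is mostly vibration; the remaining +0.3 kcal/mol of the correction comes from zero-point energy and thermal enthalpy. Over all 14,077 computed steps in which one molecule becomes another, whatever their class, none larger than 26 non-hydrogen atoms, the correction has a median of 0.0 kcal/mol, and four in five lie between -1.7 kcal/mol and +2.8 kcal/mol; a step of an unknown class can go by its electronic reaction energy alone, give or take 2.8 kcal/mol. +0.4 kcal/mol is the median correction of 192 counted steps of this one class; four in five of them lie from +0.1 kcal/mol to +0.5 kcal/mol; the step told here stands inside that range. The reaction energy in free energy of a further step of this class is estimated by its electronic reaction energy plus 0.4 kcal/mol, the margin being 0.3 kcal/mol, that range's farthest reach from its median; a margin here is on the correction alone, not on the reaction energy's own accuracy. Here the rule by the count of molecules leaves -19.2 kcal/mol as it stands, and the calculation gives -18.8 kcal/mol: a gap of 0.4 kcal/mol, inside that rule's margin of 2.8 kcal/mol. The class's rule on this step: -19.2 kcal/mol plus 0.4 kcal/mol gives -18.8 kcal/mol, which is the computed value to the tenth; of the two the class's rule lands nearer.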